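`CS[C:3](=O)[O:1]/[CH:4]=[CH:5]\[CH:6]=[N:2]\C`

Reading the drawing first: C3 carries a methylthio group and a carbonyl oxygen, and it is bonded to O1. O1 sits on C4, and the chain C4, C5, C6 leads to N2, which bears a methyl group. The step as drawn:

`CS[C:3](=O)[O:1]/[CH:4]=[CH:5]\[CH:6]=[N:2]\C>>CS[C:3](=O)[N:2](C)/[CH:6]=[CH:5]\[CH:4]=[O:1]`

The step drawn here, read from left to right, is a 1,5-shift of an acyl group from oxygen to nitrogen.

N2-C3 forms and O1-C3 breaks. C6-C5 rises to a double bond and C4-O1 rises to a double bond, while N2-C6 drops to a single bond and C5-C4 drops to a single bond. On the right, C3 sits on N2 with its methylthio group and carbonyl oxygen, N2 keeps its methyl group, and C4 is now an aldehyde carbon.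

What would one expect from these structures alone? The forecaster reasoned that N2 should be reasonably nucleophilic and that C3 should be a decent electrophile. It pictured a tetrahedral-like transition state at C3 with a loosening O1-C3 bond. The forecaster assumed that the Z chain would hold N2 near C3. It thought the ring size ideal. For the energy of the whole step, the forecaster reasoned that the carbonyl at C4 should be stronger than the lost imine. It expected amide-type character to appear at the new link between nitrogen and acyl carbon. The forecaster concluded that the step should run clearly downhill.

Now the height of the saddle point. What follows is electronic energy at ωB97M-V/def2-TZVP on geometries from B3LYP-D3(BJ)/def2-SVP in the gas phase wherever nothing else is named, with each barrier counted from the reactant at its lowest located minimum. The climb comes out as a 14.8 kcal/mol barrier in electronic energy above the reactant at its lowest located minimum at ωB97M-V/def2-TZVP//B3LYP-D3(BJ)/def2-SVP in the gas phase. The blind forecast of 22.0 kcal/mol for the barrier in electronic energy above the reactant at its lowest located minimum at ωB97M-V/def2-TZVP//B3LYP-D3(BJ)/def2-SVP in the gas phase came out 7.2 kcal/mol too high.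

Next, the ladder of energy kinds. The first rung holds a 14.6 kcal/mol barrier in electronic energy with zero-point energy above the reactant at its lowest located minimum at ωB97M-V/def2-TZVP//B3LYP-D3(BJ)/def2-SVP in the gas phase. Enthalpy brings a 13.9 kcal/mol barrier in enthalpy above the reactant at its lowest located minimum at ωB97M-V/def2-TZVP//B3LYP-D3(BJ)/def2-SVP in the gas phase. The harmonic treatment yields a 16.4 kcal/mol barrier in free energy (harmonic, 1 atm) above the reactant at its lowest located minimum at ωB97M-V/def2-TZVP//B3LYP-D3(BJ)/def2-SVP in the gas phase. With the low modes handled the Grimme way, the calculation has a 15.9 kcal/mol barrier in free energy (low modes after Grimme, 1 atm) above the reactant at its lowest located minimum at ωB97M-V/def2-TZVP//B3LYP-D3(BJ)/def2-SVP in the gas phase.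

The standard state of a free energy says at what pressure or concentration each species is taken to stand, and for a dissolved species that is a fixed concentration. On the concentration scale, the harmonic treatment yields a 16.4 kcal/mol barrier in free energy (harmonic, 1 M) above the reactant at its lowest located minimum at ωB97M-V/def2-TZVP//B3LYP-D3(BJ)/def2-SVP in the gas phase. The Grimme treatment on that scale yields a 15.9 kcal/mol barrier in free energy (low modes after Grimme, 1 M) above the reactant at its lowest located minimum at ωB97M-V/def2-TZVP//B3LYP-D3(BJ)/def2-SVP in the gas phase.

Then the starting point of the count. This step has one molecule on each side, and the minimum at the end of its path is a second place to start. Counted from there, the calculation reports an 11.7 kcal/mol barrier in electronic energy above the minimum at the reactant end of the path at ωB97M-V/def2-TZVP//B3LYP-D3(BJ)/def2-SVP in the gas phase.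

Last, where the step leads. The two sides show a reaction energy in electronic energy between the separate, relaxed molecules of the two sides at ωB97M-V/def2-TZVP//B3LYP-D3(BJ)/def2-SVP in the gas phase that comes to -9.2 kcal/mol. The blind forecast of -12.0 kcal/mol for the reaction energy in electronic energy between the separate, relaxed molecules of the two sides at ωB97M-V/def2-TZVP//B3LYP-D3(BJ)/def2-SVP in the gas phase came out 2.8 kcal/mol too low. The path ends show a reaction energy in electronic energy between the minima at the two ends of the path at ωB97M-V/def2-TZVP//B3LYP-D3(BJ)/def2-SVP in the gas phase that comes to -8.1 kcal/mol. The same two minima show a reaction energy in electronic energy between the minima at the two ends of the path at B3LYP-D3(BJ)/def2-SVP in the gas phase that comes to -10.7 kcal/mol.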